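Let us begin at the board with what the forecaster could see: the structures, the bonds that change, the level, the medium and the question asked. What it could not see was any number from the calculation. Here is the step as drawn: `C[S:6]C.CC(C)[C:3](=[O:7])[O:8][OH:1]>>C[S:6](C)=[O:1].CC(C)[C:3]([OH:7])=[O:8]`. The step drawn here, read from left to right, is an oxidation of a sulfide or thiophene at sulfur by a peracid. Partner A is `C[S:6]C`, which bears S6, and partner B is `CC(C)[C:3](=[O:7])[O:8][OH:1]`, which bears O1, H1, C3, O7 and O8.

Let us read the drawing slowly. S6 carries two methyl groups. C3 carries an isopropyl group, a double bond to O7 and a single bond to O8; O8 is joined to O1, and O1 carries H1. On the right of the arrow, O1 sits on S6 and the former H1 sits on O7. Four bonds are in play: S6-O1 forms, H1-O7 forms, O1-H1 breaks and O1-O8 breaks. Around C3, C3-O7 drops to a single bond and O8-C3 rises to a double bond.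

The forecaster reasoned from this drawing toward a barrier, two lengths and a position on the path. The forecaster pictured S6 attacking O1 along the axis of the weak O1-O8 bond. It reasoned that H1 would migrate from O1 toward O7 in the same motion. The forecaster concluded that the two methyl groups would make S6 nucleophilic and that the isopropyl group would leave the peracid a good oxygen donor. It reasoned that a sulfide should meet a lower barrier than an alkene would in an epoxidation. The forecaster judged the whole change to be strongly downhill. A weak oxygen-oxygen bond would be exchanged for a strong sulfur-oxygen bond. The forecaster concluded that the transition state should sit early on the coordinate. The oxygen-oxygen bond should be only moderately stretched, and the sulfur-oxygen distance should still be long. The proton should still rest mostly on O1 with only a shortened contact to O7, since the proton shift was thought to trail the oxygen transfer.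

Now we open the calculation and take one question at a time. We start with the link that the drawing cuts. The optimised structures have O1-O8 at 1.43 Å at the reactant end of the path and O1-O8 at 1.86 Å at the transition state. The forecast of 1.85 Å for O1-O8 was 0.01 Å too short, which counts as a hit.

Next we look at the oxygen that receives the proton. For this pair of atoms the calculation has H1-O7 at 1.02 Å at the product end of the path and H1-O7 at 1.66 Å at the transition state. The forecast of 1.75 Å for H1-O7 was 0.09 Å too long, which counts as a hit.

The proton's old bond stays on the board too. We write O1-H1 at 0.99 Å at the reactant end of the path beside O1-H1 at 1.01 Å at the transition state. O1-H1 at the transition state, 1.01 Å, is shorter than H1-O7, 1.66 Å. Then comes the sulfur, the atom we have yet to place. Here the computed path sets S6-O1 at 2.12 Å at the transition state against S6-O1 at 1.53 Å at the product end of the path.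

We want a second measure beside the lengths. Bond orders are Wiberg bond orders in the IAO basis, at B3LYP-D3(BJ)/def2-SVP. The bond order of S6-O1 at the transition state, 0.46, is larger than that of H1-O7, 0.14. The bond order of O1-H1 at the transition state, 0.72, is larger than that of O1-O8, 0.48. The two oxygens around the carbon come with O8-C3 with a bond order of 1.34 at the transition state and C3-O7 with a bond order of 1.57.

How far has each of the four bonds come? S6-O1 has made 40% of its change in bond order, and O1-O8 has made 50% of its change in bond order. H1-O7 has made 16% of its change in bond order, and O1-H1 has made 6% of its change in bond order. The four forming and breaking bonds have made 28% of their change in bond order on average. The blind forecast that the transition state would be early holds: this is an early transition state.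

We can also follow the whole path. Along the path the bonds change in one stage. For the two bonds of the moving proton, along the path H1-O7 and O1-H1 change together. Between the proton and the oxygen transfer, along the path O1-H1 lags behind O1-O8.

Now the frontier orbitals of the two partners go on the board. We note the HOMO of partner A at -5.9 eV at B3LYP-D3(BJ)/def2-SVP and the LUMO of partner B at -0.3 eV at B3LYP-D3(BJ)/def2-SVP. The gap from the HOMO of partner A to the LUMO of partner B at B3LYP-D3(BJ)/def2-SVP, 5.5 eV, is smaller than the gap from the HOMO of partner B to the LUMO of partner A at B3LYP-D3(BJ)/def2-SVP, 9.0 eV.

We turn to energies. Energies are given in electronic energy at ωB97M-V/def2-TZVP//B3LYP-D3(BJ)/def2-SVP in the gas phase, unless something else is named, and a barrier is counted from the separated molecules. Across the whole step, we find a reaction energy in electronic energy between the separate, relaxed molecules of the two sides at ωB97M-V/def2-TZVP//B3LYP-D3(BJ)/def2-SVP in the gas phase that comes to -44.0 kcal/mol.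

What does it cost to deform the two partners into their shapes at the top of the path? The electronic distortion energy of partner B at B3LYP-D3(BJ)/def2-SVP in the gas phase, 27.1 kcal/mol, is larger than that of partner A, 0.6 kcal/mol. The 0.6 kcal/mol of electronic energy to distort partner A, the 27.1 kcal/mol of electronic energy to distort partner B and the electronic interaction energy of -23.2 kcal/mol between them add up to the barrier of 4.5 kcal/mol in electronic energy above the separated molecules at B3LYP-D3(BJ)/def2-SVP in the gas phase.

The surroundings are the next question on our list. Going from the gas phase to a conductor-like polarizable continuum model of acetonitrile at B3LYP-D3(BJ)/def2-SVP, in electronic energy, lowers the barrier, counted from the separated molecules, by 3.7 kcal/mol. Going from the gas phase to the SMD (solvation model based on density) continuum model of toluene at B3LYP-D3(BJ)/def2-SVP, in electronic energy, moves the barrier, counted from the separated molecules, by 0.4 kcal/mol, which counts as about the same.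

Last comes the height itself, which we write out across the methods. On the geometries optimised at B3LYP-D3(BJ)/def2-SVP, the saddle point's and those of the minima on both sides, the barrier in electronic energy above the separated molecules in the gas phase comes to 4.5 kcal/mol at B3LYP-D3(BJ)/def2-SVP, 4.1 kcal/mol at B3LYP-D3(BJ)/def2-TZVP, 18.6 kcal/mol at M06-2X/6-31G(d), 8.0 kcal/mol at PBE0-D3(BJ)/def2-SVP and 14.9 kcal/mol at ωB97M-V/def2-TZVP. The blind forecast of 11.0 kcal/mol for the barrier in electronic energy above the separated molecules at ωB97M-V/def2-TZVP//B3LYP-D3(BJ)/def2-SVP in the gas phase was 3.9 kcal/mol too low.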